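Two bonds have to be made in `C/[C:8](CC#N)=[S+:2]\[O-:9].FC(F)(F)[C:3]#[CH:6]>>C[C@:8]1(CC#N)[S:2][O:9][CH:6]=[C:3]1C(F)(F)F`: C8-C3 and O9-C6. C8-S2 drops to a single bond, and C3-C6 drops to a double bond.

Read the left-hand structure as a chain of three atoms. C8 carries a methyl group and a cyanomethyl group and is drawn doubly bonded to S2; S2 bears a formal positive charge and is singly bonded to O9, which bears a formal negative charge. The two ends of that chain, C8 and O9, are the atoms that take up new bonds, while S2 in the middle forms none. The alkyne offers two atoms joined by a triple bond: C3, which carries the trifluoromethyl group, and C6, which carries the hydrogen. Which end goes where can be read from the drawn product: C8 is joined to C3, the carbon bearing the trifluoromethyl group, and O9 is joined to C6, the carbon bearing hydrogen.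

Closing both links gives a five-membered ring that runs C8, S2, O9, C6, C3 and back to C8. In the product S2 has two single bonds and the formal charges are gone, while C3 and C6 remain joined by a double bond, now inside the ring. C8 has become a saturated carbon with four different substituents, namely methyl, cyanomethyl, S2 and C3, and it is drawn as a stereocentre. The cyano group takes no part: none of its bonds changes. Both new bonds belong to the same step, and at the saddle point the reacting atoms form a ring of five atoms. How high does this saddle point lie?

Energies are electronic, at B3LYP-D3(BJ)/def2-SVP; the barrier is counted from the complex of the two partners; each number in a solvent rests on single points at the gas-phase geometries and is set against the gas phase; 0.5 kcal/mol or less counts as about the same. The calculation finds a barrier of 18.3 kcal/mol in the gas phase for this ring closure. For acetonitrile, the conductor-like model raises the barrier by 1.1 kcal/mol; SMD raises it by 0.8 kcal/mol. For toluene, the conductor-like model raises the barrier by 0.6 kcal/mol; SMD raises it by 0.4 kcal/mol: the second counts as about the same as in the gas phase. In the conductor-like model the barrier comes out about the same in acetonitrile and in toluene: 0.5 kcal/mol apart. Charges are IAO charges. The labelled atoms are C8, S2 and O9 of the three-atom chain and C3 and C6 of the alkyne, and the bonds that change at them are C8-C3 and O9-C6, which form, C8-S2, which drops to a single bond, C3-C6, which drops to a double bond, and S2-O9, drawn single on both sides of the arrow. At the transition state the labelled atoms bear 0.39 e less charge, signs aside, than at the reactant end of the path. In every 100 steps computed alike whose labelled atoms bear over 0.10 e less charge, signs aside, at the transition state, acetonitrile in the conductor-like model lowers the barrier in 31, raises it in 33 and leaves it about the same in 36: this step belongs to the 33 with the higher barrier; in SMD acetonitrile raises this step's barrier. The def2-SVP basis is too small for the bonds of oxidised sulfur. With the geometries unchanged, a better level, ωB97M-V/def2-TZVP, gives this step a gas-phase barrier of 25.6 kcal/mol.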